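Notes to self, the groups at the reacting atoms straight off the drawing: `CC(=O)[CH:4]=[N+:3]=[N-:8].C[C:7]#[C:9]C1CCC1>>CC(=O)[C@H:4]1[N:3]=[N:8][C:9](C2CCC2)=[C:7]1C`. As drawn, from left to right, this step is a 1,3-dipolar cycloaddition of a diazo compound to an alkyne. The diazo compound has an acetyl group on C4, and C4 also carries one hydrogen. C4 is double-bonded to N3, N3 carries the formal plus charge, and the terminal N8 carries the formal minus charge. The alkyne is unsymmetrical: C7 bears a methyl group, C9 bears a cyclobutyl group, and C7 and C9 are triple-bonded to each other. Two bonds form: C4-C7 and N8-C9. That pairs the acetyl-bearing carbon with the methyl-bearing alkyne carbon, and the terminal nitrogen with the cyclobutyl-bearing alkyne carbon. C4-N3 drops to a single bond. C7-C9 drops to a double bond. In the product a ring runs through C4, N3, N8, C9 and C7 and back to C4. C4 there has four different partners (acetyl, hydrogen, N3, C7) and is drawn as a stereocentre with one configuration. The product is drawn with no formal charges on N3 and N8. The zero of every barrier is the separated molecules; no structure was relaxed in a solvent model: each such model acts on the gas-phase geometries as they are; the barriers told here are electronic energies, all at B3LYP-D3(BJ)/def2-SVP. In the gas phase this step's barrier is 15.6 kcal/mol; in a conductor-like polarizable continuum model of toluene it is 17.4 kcal/mol; the shift with the change of medium is +1.8 kcal/mol. In the class as counted, 739 steps, the same change of medium shifts the barrier by +1.0 kcal/mol in the median, and by +0.1 kcal/mol to +1.7 kcal/mol in eight of ten; this step does not belong to those counted and lies above that span. Where a further step of this class comes in, the class's rule gives that step's barrier in the conductor-like model of toluene as the one in the gas phase plus 1.0 kcal/mol; the margin that goes with the estimate is 0.9 kcal/mol, the span's greatest distance from the median; the margin speaks of the shift alone and leaves open whether the continuum model is right; the margin of this class is larger than half of its median shift (0.9 kcal/mol against 1.0 kcal/mol): in eight of ten counted steps the barrier shifts the same way, by +0.1 kcal/mol at one end and +1.7 kcal/mol at the other, so the class gives the direction and not the size. This step's barrier by the rule is 15.6 kcal/mol plus 1.0 kcal/mol, which is 16.6 kcal/mol, while the conductor-like model of toluene gives 17.4 kcal/mol, and that leaves 0.8 kcal/mol, inside the margin; without the 1.0 kcal/mol of the rule the gap is 1.8 kcal/mol; a step past the span's end nearer the median may still be inside the margin, which goes by the longer side.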